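What does the climb over the transition state of `CC(C)(c1cc(F)cc(F)c1)[C:4]#[CH:8].Cl[B:6](Cl)[Cl:5]>>CC(C)(c1cc(F)cc(F)c1)/[C:4](=[CH:8]/[B:6](Cl)Cl)[Cl:5]` look like, bond by bond?

The step drawn here, read from left to right, is a haloboration of an alkyne, boron and the halogen adding to one side over four centres.

Partner A is `[CH:8]#[C:4]C(C)(C)c1cc(F)cc(F)c1`, which bears C4 and C8, and partner B is `Cl[B:6](Cl)[Cl:5]`, which bears Cl5 and B6.

Begin with the drawing, as you always can. Two bonds form and one breaks: C8-B6 forms, C4-Cl5 forms, and B6-Cl5 breaks. Now look at what surrounds the reacting atoms. C8 bears only its hydrogen. C4 bears a carbon with two methyl groups and a difluorophenyl ring, and both fluorines stand on that ring. Boron starts with three chlorines and ends with two, and the chlorine it gives away ends on C4. What can't you read from the drawing? You can't read the shape of the saddle point, which partner gives electrons, or what it costs to bend each partner into shape. Take those in turn.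

Go to the top of the path. The optimised structure has a single imaginary frequency of 196i cm-1 and C8-B6 at 1.66 Å and C4-Cl5 at 2.52 Å and B6-Cl5 at 1.94 Å at the transition state. A word on the yardstick now: the bond orders are of Wiberg's kind, in the IAO basis and the charges are IAO charges, at B3LYP-D3(BJ)/def2-SVP.

How far has each bond come? C8-B6 has made 68% of its change in bond order at the transition state, B6-Cl5 has made 35% of its change in bond order, and C4-Cl5 has made 20% of its change in bond order. So which bond is out in front? At the transition state, C4-Cl5 is less advanced than C8-B6, and at the transition state, B6-Cl5 is less advanced than C8-B6. And where does the saddle point lie between the two ends? On average the three forming and breaking bonds stand at 41% of their change in bond order at the transition state, and the saddle point is central.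

Which partner gives electrons? Partner A has given up 0.39 e of charge at the transition state, and the gap from the HOMO of partner A to the LUMO of partner B at B3LYP-D3(BJ)/def2-SVP, 5.4 eV, is smaller than the gap from the HOMO of partner B to the LUMO of partner A at B3LYP-D3(BJ)/def2-SVP, 7.9 eV.

Now for the energies. Unless something else is named, barriers are counted from the complex of the two partners and given in free energy (harmonic, 1 atm), in the gas phase, at ωB97M-V/def2-TZVP//B3LYP-D3(BJ)/def2-SVP. How high is the climb? You are looking at a barrier that comes to 19.4 kcal/mol above the complex of the two partners, in free energy (harmonic, 1 atm) at ωB97M-V/def2-TZVP//B3LYP-D3(BJ)/def2-SVP in the gas phase.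

What does the bending cost? The electronic distortion energy of partner B at B3LYP-D3(BJ)/def2-SVP in the gas phase, 30.2 kcal/mol, is larger than that of partner A, 19.4 kcal/mol. And what of the interaction between the two bent partners? The 19.4 kcal/mol of electronic energy to distort partner A, the 30.2 kcal/mol of electronic energy to distort partner B and the electronic interaction energy of -43.7 kcal/mol between them add up to the barrier of 5.9 kcal/mol in electronic energy above the separated molecules at B3LYP-D3(BJ)/def2-SVP in the gas phase.

Where does the step end? On the far side you find a -9.3 kcal/mol reaction energy between the minima at the two ends of the path, in free energy (harmonic, 1 atm) at ωB97M-V/def2-TZVP//B3LYP-D3(BJ)/def2-SVP in the gas phase.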